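`C[C:2]([CH3:8])=[C:3](C)[CH-:1][N+:5]#[C:9]c1ccoc1`

The bond H8-C9 has to be made and the bond H8-C8 has to be broken in the step `C[C:2]([CH3:8])=[C:3](C)[CH-:1][N+:5]#[C:9]c1ccoc1>>C[C:2](=[CH2:8])/[C:3](C)=[CH:1]\[N:5]=[CH:9]\c1ccoc1`. The step drawn here, read from left to right, is a [1,6] shift of hydrogen from a methyl group, cis to the dipole on the far carbon of the vinyl group, to the nitrile carbon of a C-vinyl nitrile ylide, giving a 2-azatriene.

In the left-hand structure, H8 is bonded to C8, a methyl carbon attached to C2. C2 also bears a second methyl group and is joined to C3 by a double bond. C3 carries a methyl group of its own and is bonded to C1, the carbon with the formal negative charge. C1 is bonded to N5, which bears the formal positive charge, and N5 is triply bonded to C9. C9 bears the furan ring, attached through a ring carbon that is not next to the ring oxygen, and it carries no hydrogen. The chain C8, C2, C3, C1, N5, C9 links the carbon that gives up H8 to the carbon that receives it.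

In the right-hand structure the formal charges are gone. C8 is a methylene end, C9 carries the former H8 beside the furan ring, and N5 is doubly bonded to C9. The double bonds of the chain are redrawn as well: C8-C2 rises to a double bond, C3-C1 rises to a double bond, and C2-C3 drops to a single bond. C1-N5 is drawn single on both sides.

The drawing leaves two things open: the position of the transition state on the path and the height of the climb to it. Here the level is B3LYP-D3(BJ)/def2-SVP in the gas phase, energies are told in electronic energy and a barrier is measured from the minimum at the reactant end of the path, save where something else is named. Throughout this discussion, by bond order is meant the Wiberg bond order in the IAO basis, by charge the IAO charge. The path has a single stage.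

Where on that path does the transition state lie? The transition state lies at 59% of the stretch of the path in which the bonds change. The atoms to look at there are H8, C8 and C9. 59% of the way along the stretch of the path in which the bonds change, the electronic energy at B3LYP-D3(BJ)/def2-SVP in the gas phase lies 9.1 kcal/mol above the minimum at the reactant end of the path; H8-C9 measures 1.45 Å (bond order 0.37), H8-C8 measures 1.29 Å (0.56).

The climb to this point amounts to a 9.1 kcal/mol barrier in electronic energy above the minimum at the reactant end of the path at B3LYP-D3(BJ)/def2-SVP in the gas phase. Beside it stands a 12.9 kcal/mol barrier in electronic energy above the minimum at the reactant end of the path at ωB97M-V/def2-TZVP//B3LYP-D3(BJ)/def2-SVP in the gas phase.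

How far have H8-C9 and H8-C8 changed in bond order at the transition state? The two forming and breaking bonds have made 40% of their change in bond order at the transition state, on average: by that measure (under 40% early, over 60% late) it is central; where it lies on the way, in per cent of the stretch, is another measure.

The same two bonds, H8-C9 and H8-C8, are the ones to read again on the far side of the transition state. 96% of the way along the stretch of the path in which the bonds change, the electronic energy at B3LYP-D3(BJ)/def2-SVP in the gas phase lies 6.7 kcal/mol below the minimum at the reactant end of the path; H8-C9 measures 1.10 Å (bond order 0.86), H8-C8 measures 1.98 Å (0.05). The point at 96% of that stretch is not the path's end: its energy stands 14.4 kcal/mol above the minimum at the product end of the path. The calculation gives a reaction energy that comes to -21.1 kcal/mol in electronic energy between the minima at the two ends of the path at B3LYP-D3(BJ)/def2-SVP in the gas phase.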